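`CC[C@:6]1(c2cccc([N+](=O)[O-])c2)[CH2:9][C:1](=O)[O:7]1`

You have two bonds to break here, C9-C1 and C6-O7, and you read both off the reaction as drawn: `CC[C@:6]1(c2cccc([N+](=O)[O-])c2)[CH2:9][C:1](=O)[O:7]1>>CC[C:6](c1cccc([N+](=O)[O-])c1)=[CH2:9].O=[C:1]=[O:7]`. As drawn, from left to right, this step is a loss of carbon dioxide from a beta-lactone ([2+2] cycloreversion to an alkene).

What do you have on the left? One molecule with a ring of four atoms: C6 is bonded to C9, C9 to C1, C1 to O7, and O7 back to C6. Where is the carbonyl group? On C1, which carries a doubly bonded oxygen outside the ring and has O7 and C9 as its ring neighbours. That makes the ring a cyclic ester, with O7 as its ester oxygen. C9 is a methylene carbon with two hydrogens. And C6? Besides O7 and C9, it bears an ethyl group and a phenyl ring, and that phenyl ring has a nitro group meta to C6. With four different partners, C6 is a stereocentre, and the drawing gives it one definite configuration.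

What do you have on the right? Two separate molecules. One is an alkene: C9-C6 rises to a double bond, C9 is the methylene end, and the stereocentre at C6 is gone. The other is carbon dioxide: O7-C1 rises to a double bond, and C1 stands between two doubly bonded oxygens, O7 and the oxygen of the old carbonyl group. Which atoms are newly joined? None: each of the two double bonds lies between atoms already bonded in the ring.

The comparison is of electronic energies in the gas phase; by reaction energy is meant the difference between the separate, relaxed molecules of the two sides; both levels are run on one set of geometries, from B3LYP-D3(BJ)/def2-SVP. This step's reaction energy reads -8.8 kcal/mol at M06-2X/def2-TZVP and -6.7 kcal/mol at ωB97M-V/def2-TZVP; that is a shift of +2.1 kcal/mol. In this class, with 172 steps counted, the median shift is +1.9 kcal/mol and eight of ten fall between +1.2 kcal/mol and +2.3 kcal/mol; among those counted, this step lies inside that span. On a further step of the class, the reaction energy at ωB97M-V/def2-TZVP is estimated as the one at M06-2X/def2-TZVP plus 1.9 kcal/mol, give or take 0.7 kcal/mol (how far that span reaches from its median); what the margin covers is the shift's spread among the counted steps, not the error of either level. Worked on this step, -8.8 kcal/mol plus 1.9 kcal/mol makes -6.9 kcal/mol; the calculation at ωB97M-V/def2-TZVP has -6.7 kcal/mol; the two values lie 0.2 kcal/mol apart, inside the margin.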